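In `COC[C:6]1=[CH:9][CH2:3][S:8](=O)(=O)[C@H:5]1C>>COC/[C:6]([CH:9]=[CH2:3])=[CH:5]/C.O=[S:8]=O`, two bonds have to break, C3-S8 and C5-S8, and no bond has to form between atoms that start unbonded. Three bonds change order among the carbons: C3-C9, C6-C5 and C9-C6.

What does the reactant look like? Its ring has five atoms: S8, C3, C9, C6 and C5. S8 is a sulfone sulfur with two oxygens, bonded to the methylene carbon C3 on one side and to C5 on the other. C5 carries a methyl group and one hydrogen and is a stereocentre. C6 carries the methoxymethyl group and is joined to C9 by the one double bond of the ring. C9 bears one hydrogen.

Where does the sulfur go? S8 leaves with both of its oxygens as sulfur dioxide, `O=[S:8]=O`. It takes no carbon with it. Both carbon-sulfur bonds of the ring end on S8, so the ring is gone once they have broken.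

What becomes of the four ring carbons? They stay joined as a chain, in the sequence C3, C9, C6, C5. In the reactant the double bond stands in the middle of this chain, with a single bond on each side. In the product the arrangement is inverted: C3-C9 rises to a double bond, C6-C5 rises to a double bond and C9-C6 drops to a single bond. The result is the diene `[CH2:3]=[CH:9]/[C:6](=[CH:5]\C)COC`, with C3 as its terminal methylene carbon.

What happens to the substituents? Each stays on its carbon: the methoxymethyl group on C6 and the methyl group on C5. C5, a stereocentre in the reactant, is a double-bond carbon in the product. All five bond changes belong to the same step.

No structure was relaxed in a solvent: each number there rests on single points at the gas-phase geometries and is set against the gas phase; energies are electronic, at B3LYP-D3(BJ)/def2-SVP, the barrier counted from the minimum at the reactant end of the path; 0.5 kcal/mol or less counts as about the same.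

The calculation gives this step a barrier of 23.5 kcal/mol in the gas phase.

For acetonitrile, the conductor-like model raises the barrier by 2.0 kcal/mol; SMD raises it by 1.8 kcal/mol.

For toluene, the conductor-like model raises the barrier by 1.1 kcal/mol; SMD raises it by 0.8 kcal/mol.

Of the two solvents in the conductor-like model, acetonitrile gives the higher barrier, by 0.9 kcal/mol.

Charges are IAO charges.

The labelled atoms are, as drawn, C3, C5, C6, C9 and S8: at them C3-S8 and C5-S8 break, C3-C9 and C6-C5 rise to double bonds, and C9-C6 drops to a single bond.

Signs aside, the labelled atoms bear 0.68 e less charge at the transition state than at the reactant end of the path.

Take 100 steps computed alike whose labelled atoms bear over 0.10 e less charge, signs aside, at the transition state: acetonitrile in the conductor-like model lowers the barrier in 31 of them, leaves it about the same in 36 and raises it in 33; this step is among the 33 with the higher barrier; in SMD acetonitrile raises this step's barrier. On the same geometries the more reliable ωB97M-V/def2-TZVP gives this step a gas-phase barrier of 39.7 kcal/mol.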